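`C[C:2]1=[CH:7][CH2:1][C:3](C2CCCC2)=[CH:5][CH2:10]1`

The reacting atoms are the two ring methylene carbons, C1 and C10, which stand opposite each other. C1 lies between C7, a ring carbon bearing one hydrogen, and C3, which carries a cyclopentyl group; C10 lies between C5, likewise bearing one hydrogen, and C2, which carries a methyl group. The reaction as drawn is `C[C:2]1=[CH:7][CH2:1][C:3](C2CCCC2)=[CH:5][CH2:10]1>>C[c:2]1[cH:7][cH:1][c:3](C2CCCC2)[cH:5][cH:10]1.[H][H]`. The step drawn here, read from left to right, is a loss of dihydrogen from a cyclohexa-1,4-diene to an arene. The reactant has two ring double bonds, C7-C2 and C5-C3, and each methylene carbon carries two hydrogens, among them H1 on C1 and H10 on C10. In the step, the bonds H1-C1 and C10-H10 break and the new bond H1-H10 forms, which joins one hydrogen from each methylene carbon in a dihydrogen molecule. The other product is a benzene ring, in which C1 and C10 each bear one hydrogen and the ring bonds C1-C7, C1-C3, C2-C10 and C10-C5, single in the reactant, have gained double-bond character. Both barriers are electronic energies in the gas phase, counted from the reactant at its lowest located minimum, on geometries from B3LYP-D3(BJ)/def2-SVP. This step's barrier is 51.3 kcal/mol at M06-2X/def2-TZVP and 50.3 kcal/mol at ωB97M-V/def2-TZVP: it moves by -1.0 kcal/mol. That move has a median of -0.8 kcal/mol in its class (100 steps computed alike) and runs from -1.0 kcal/mol to -0.4 kcal/mol in eight of ten: this step lies at the lower edge of that span. The barrier at ωB97M-V/def2-TZVP of a next step computed alike is estimated by its barrier at M06-2X/def2-TZVP with the class's median added, give or take 0.4 kcal/mol: of the steps counted, eight of ten or more bear that out. For this step the sum of 51.3 kcal/mol and the median is 50.5 kcal/mol; the barrier at ωB97M-V/def2-TZVP is 50.3 kcal/mol, 0.2 kcal/mol away, within the allowance; without the median the distance is 1.0 kcal/mol. The 100 steps counted include this step.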